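How close can somebody come to the barrier and the transition state of this step from the drawing alone?

Begin with what the forecaster could see. It had the structures, the bonds that change, the level of theory, the medium and the question, and it had no number of the calculation. The step as drawn is `CCC[C:7]1=[CH:3][C@@H:6]([B:1](C)C)[CH:8]=[CH:2]1>>CCC[C:7]1=[CH:2][C@H:8]([B:1](C)C)[CH:6]=[CH:3]1`.

Take the left side. The ring has five atoms, all of them carbon. C6 is the saturated ring carbon and carries B1, which bears two methyl groups. C7 carries the propyl chain. The ring's double bonds lie between C7 and C3 and between C8 and C2. On the right side B1 sits on C8, and the double bonds lie between C7 and C2 and between C6 and C3. Reading across, B1-C6 breaks and B1-C8 forms. C6-C3 and C2-C7 rise to double bonds, while C8-C2 and C7-C3 drop to single bonds.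

The step drawn here, read from left to right, is a [1,5]-sigmatropic shift of a boryl group around a cyclopentadiene ring.

The two sides of this step are mirror images of one molecule, which a drawing without stereo marks does not show: the step is degenerate.

Now the reasoning from those structures. The forecaster reasoned that the empty p orbital on boron would let the group slide from C6 to its neighbour C8. The forecaster pictured a bridged arrangement in which that orbital overlapped the π system of the ring. It judged that the electron deficiency on boron would make this transition state comfortable. The forecaster thought that the two methyl groups would neither block the bridge nor strongly quench the empty orbital. The forecaster expected a low barrier from all this. It reasoned that the entropy of the tighter bridged geometry would add to that barrier. The forecaster argued that the two sides were one molecule and that symmetry would place the transition state centrally. It expected boron to stand equidistant from C6 and C8. It expected both partial bonds to be stretched beyond a normal carbon-boron single bond and to stay within bonding range.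

Turn to the calculation, and start with the geometry. The optimised reactant has B1-C6 measuring 1.61 Å at the reactant end of the path. Next along the path comes B1-C6 measuring 1.78 Å at the transition state. The forecast of 1.92 Å for B1-C6 came out 0.14 Å too long, which counts as a hit.

The other boron bond ends the path as B1-C8 measuring 1.61 Å at the product end of the path. At the saddle point the optimised structure has B1-C8 measuring 1.80 Å at the transition state. The forecast of 1.92 Å for B1-C8 came out 0.12 Å too long, which counts as a hit. B1-C8 at the transition state, 1.80 Å, and B1-C6, 1.78 Å, are about the same.

How far have the bonds come? Bond orders are Wiberg bond orders in the IAO basis and charges are IAO charges, at B3LYP-D3(BJ)/def2-SVP. The saddle point carries B1-C8 with a bond order of 0.52 at the transition state and B1-C6 with a bond order of 0.54. Around the ring the same structure shows C6-C3 with a bond order of 1.28 beside C8-C2 with a bond order of 1.29. The other pair stands as C2-C7 with a bond order of 1.41 and C7-C3 with a bond order of 1.42. B1-C8 stands at 52% of its change in bond order, and B1-C6 stands at 44% of its change in bond order. On average the two forming and breaking bonds stand at 48% of their change in bond order, and the two bonds of boron have a synchronicity of 0.92 at the transition state.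

Where along the path does that place the saddle point? The blind forecast that the transition state would be central holds: the saddle point is central.

The charges are worth a look as well. Boron starts with a charge of 0.34 e on B1 at the reactant end of the path and arrives at a charge of 0.28 e on B1 at the transition state. The carbon it leaves starts with a charge of -0.23 e on C6 at the reactant end of the path and arrives at a charge of -0.19 e on C6 at the transition state. The carbon it reaches starts with a charge of -0.15 e on C8 at the reactant end of the path and arrives at a charge of -0.19 e on C8 at the transition state.

That leaves the energy. Energies are given in free energy (harmonic, 1 M) at ωB97M-V/def2-TZVP//B3LYP-D3(BJ)/def2-SVP in the gas phase, unless something else is named, and a barrier is counted from the reactant at its lowest located minimum. Between the two sides the calculation places a reaction energy of 0.0 kcal/mol in free energy (harmonic, 1 M) between the separate, relaxed molecules of the two sides at ωB97M-V/def2-TZVP//B3LYP-D3(BJ)/def2-SVP in the gas phase.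

Next, the medium. Going from the gas phase to the SMD (solvation model based on density) continuum model of acetonitrile at B3LYP-D3(BJ)/def2-SVP, in electronic energy, moves the barrier, counted from the reactant at its lowest located minimum, by 0.1 kcal/mol, which counts as about the same. Going from the gas phase to the SMD (solvation model based on density) continuum model of toluene at B3LYP-D3(BJ)/def2-SVP, in electronic energy, moves the barrier, counted from the reactant at its lowest located minimum, by 0.0 kcal/mol, which counts as about the same.

Last comes the height of the climb itself. The barrier in free energy (harmonic, 1 M) above the reactant at its lowest located minimum in the gas phase, always with the saddle point and the minima on both sides as optimised at B3LYP-D3(BJ)/def2-SVP, comes to 5.5 kcal/mol at B3LYP-D3(BJ)/def2-SVP, 5.8 kcal/mol at B3LYP/6-31G(d), 6.5 kcal/mol at B3LYP-D3(BJ)/def2-TZVP, 5.7 kcal/mol at ωB97X-D/def2-TZVP and 5.3 kcal/mol at ωB97M-V/def2-TZVP. The blind forecast of 11.0 kcal/mol for the barrier in free energy (harmonic, 1 M) above the reactant at its lowest located minimum at ωB97M-V/def2-TZVP//B3LYP-D3(BJ)/def2-SVP in the gas phase came out 5.7 kcal/mol too high.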